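Which bonds have to be made and broken, named by their atom labels, in `C/[C:5](N)=[C:7](/O)[C:1](=[O:3])[OH:2]>>C[C:5](N)([OH:2])[C:7](O)=[C:1]=[O:3]`?

In this step a carbon-oxygen bond forms, a carbon-oxygen bond breaks, a carbon-carbon single bond becomes a double bond and a carbon-carbon double bond becomes a single bond; the steps of its class, steps that start from one molecule, taken from two public data sets and computed anew, all share this pattern of bonds between the same elements. Membership goes by the changing bonds and by which of them share an atom, not by what else the molecule bears; the largest member has 10 non-hydrogen atoms.

What is the starting molecule? It is an open-chain carboxylic acid with four carbons. C1 is the acid carbon: it bears the carbonyl oxygen O3 and the hydroxyl oxygen O2, and a single bond joins it to C7. C7 carries a hydroxyl group of its own and a double bond to C5. C5 carries an amino group and a methyl group, the end of the chain.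

Which atoms share the carbon-oxygen change? The oxygen O2 is common to both bonds: C1-O2 breaks, and C5-O2 is the new bond.

Which carbon-carbon bonds change? C5-C7 drops to a single bond, and C1-C7 rises to a double bond.

What is the product? It is a ketene, in which two double bonds link C7, C1 and O3 in a chain. C5 now has four single bonds, to the methyl group, the amino group, C7 and O2, which bears its hydrogen as a hydroxyl group.

Which atoms form a ring at the saddle point? Four of the labelled atoms do, C5, C7, C1 and O2, and O3 lies outside that ring.

The two barriers are taken from the minimum at the reactant end of the path; one level serves throughout, B3LYP-D3(BJ)/def2-SVP, for geometries and harmonic frequencies too; free energies are for an ideal gas at 1 atm, 298.15 K; in this class one molecule passes through the saddle point. Three terms lead from the electronic barrier to the free energy of activation: zero-point energy, thermal enthalpy, and minus the temperature times the entropy, each as a change. In free energy the barrier of this step reads 61.8 kcal/mol, in electronic energy 63.4 kcal/mol: they differ by the correction, -1.6 kcal/mol. 284 steps of the class are counted: their median correction is -2.2 kcal/mol, and four of five run from -3.3 kcal/mol to -0.7 kcal/mol; this step's correction lies inside that range. With 2.2 kcal/mol taken off, the electronic barrier met the barrier in free energy within 1.5 kcal/mol in at least four of five counted steps; the same serves for a further step of the class. What the median correction gives here, 61.2 kcal/mol, misses the computed 61.8 kcal/mol by 0.6 kcal/mol: inside the margin.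

How often such an estimate holds was counted on some computed cases of the class; for further cases it may hold less often.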